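A: The forecaster's first thought on seeing the structures concerned the charged oxygen: `c1(C(C)C)c[c:3](c(C)cc1/N=C/c1ccc(cc1)C(C)(C)C)[O-:7].c1(ccc(F)cc1)[CH2:8][Br:1]>>c1(C(C)(C)C)ccc(/C=N/c2cc([c:3](cc2C(C)C)[O:7][CH2:8]c2ccc(cc2)F)C)cc1.[Br-:1]`. What happens here is a halide displacement at carbon by an aryloxide. The forecaster reasoned that O7 would attack C8 from the back side while bromide left.

B: How good a nucleophile did it make of that oxygen?

A: It judged the aryloxide a moderately good nucleophile. It reasoned that charge spread into the ring would make it weaker than an alkoxide. It thought the methyl and isopropyl groups on the ring would raise the nucleophilicity a little.

B: And the other partner?

A: The forecaster reasoned that the benzylic ring would stabilize the transition state through overlap with the two changing bonds. It thought bromide would be an excellent leaving group. It judged that the para fluorine would have little net effect.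

B: Where did that put the barrier?

A: It expected the two partners to bind strongly before reaction, and it reasoned that the barrier would be measured from that bound state. It guessed a height from those points.

B: And the two bonds at the transition state?

A: The forecaster expected the carbon-bromine bond to be stretched there. It expected the forming oxygen-carbon bond to be long.

B: Then to the calculation. How large is the barrier?

A: Counting starts at the two partners' complex, with gas-phase electronic energy, unless noted. A neural network potential named OrbMol v2 supplied energies and coordinates. The calculation arrives at a barrier that comes to 13.1 kcal/mol. The blind forecast of 10.0 kcal/mol for the barrier lies 3.1 kcal/mol under the calculated value. A single initial conformer lies behind the barrier.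

B: How far have the bonds changed at the transition state?

A: Charges and Wiberg bond orders stem from GFN2-xTB. The optimised structure has an O7-C8 bond order of 0.27 at the saddle point and a C8-Br1 bond order of 0.49. Beside these stands a C3-O7 bond order of 1.32.

B: And the charge on each partner?

A: The substrate has given up charge at the saddle point, and the fluorobenzyl bromide has taken up charge at the saddle point.

B: Now the lengths, with O7-C8 to begin.

A: For scale, the calculation gives O7-C8 measuring 1.46 Å at the end of the path. The saddle point shows O7-C8 of length 2.09 Å at the transition state. The guess of 2.05 Å for O7-C8 is 0.04 Å shorter than the calculated value.

B: And C8-Br1?

A: Here we have C8-Br1 measuring 1.98 Å at the reactant end of the path, against C8-Br1 measuring 2.44 Å in the transition state. The forecast of 2.35 Å for C8-Br1 is 0.09 Å shorter than the calculated value. The potential was fitted to ωB97M-V/def2-TZVPD.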